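Three bonds have to change in `CCC(=O)[C:4]1([C:7](=O)[N-:3][Br:5])CCC1>>CCC(=O)[C:4]1([N:3]=[C:7]=O)CCC1.[Br-:5]`: C4-N3 forms, while C4-C7 and N3-Br5 break. The step drawn here, read from left to right, is a Hofmann rearrangement of an N-haloamide anion to an isocyanate and a halide ion.

Before any number, what do the structures themselves say? The reactant holds a four-membered ring of carbon atoms. C4 is a member of that ring and bears two further groups: the ketone group with its ethyl chain, and C7. C7 carries the carbonyl oxygen and N3, and N3 carries Br5 and the formal negative charge. In the product, C7-N3 rises to a double bond, and bromide stands apart as an ion.

So what has to be known? Is there any stop on the way, with bromide gone and the ring carbon still on C7? Along the path the bonds change in one stage.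

That leaves the saddle point, and its geometry is the next thing to check. The optimised structure has lengths of 2.13 Å for C4-N3 and 1.81 Å for C4-C7 and 2.55 Å for N3-Br5 at the transition state. For comparison, the reactant has C4-C7 at 1.56 Å at the reactant end of the path and N3-Br5 at 1.95 Å, while the other end of the path has C4-N3 at 1.43 Å at the product end of the path. Is this structure a true saddle point, and which motions belong to it? It has a single imaginary frequency of 439i cm-1. In that motion, C4-N3 makes up 18% of the stretching of the three forming and breaking bonds in the imaginary mode, C4-C7 makes up 41% of the stretching of the three forming and breaking bonds in the imaginary mode and N3-Br5 makes up 41% of the stretching of the three forming and breaking bonds in the imaginary mode.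

Distances between different pairs of atoms need a common scale, and here by bond order is meant the Wiberg bond order in the IAO basis, by charge the IAO charge, at B3LYP-D3(BJ)/ma-def2-SVP (with p functions on hydrogen). How far has each bond come? C4-N3 stands at 22% of its change in bond order at the transition state; C4-C7 stands at 45% of its change in bond order; N3-Br5 stands at 65% of its change in bond order. On average the three forming and breaking bonds stand at 44% of their change in bond order, and the saddle point is central. Is there a sequence between the loss of bromine and the new bond to nitrogen? Along the path C4-N3 lags behind N3-Br5. The calculation assigns the whole change a synchronicity of 0.75 at the transition state.

A sceptic also asks where the negative charge has gone by this point. Br5 carries -0.09 e on Br5 at the reactant end of the path and then -0.69 e on Br5 at the transition state. N3, the atom that bears the formal charge in the drawing, carries -0.57 e on N3 at the reactant end of the path and then -0.35 e on N3 at the transition state.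

Only now does the cost come into question. The level is ωB97M-V/def2-TZVP//B3LYP-D3(BJ)/ma-def2-SVP (with p functions on hydrogen) in a conductor-like polarizable continuum model of water, the energies are given in electronic energy with zero-point energy and a barrier is counted from the minimum at the reactant end of the path, unless something else is named; the geometries were optimised in that medium too. How high is the climb to this saddle point? The calculation arrives at a barrier of 18.4 kcal/mol above the minimum at the reactant end of the path, in electronic energy with zero-point energy at ωB97M-V/def2-TZVP//B3LYP-D3(BJ)/ma-def2-SVP (with p functions on hydrogen) in a conductor-like polarizable continuum model of water. And where does the step end? Its two ends are separated by a reaction energy of -40.1 kcal/mol between the minima at the two ends of the path, in electronic energy with zero-point energy at ωB97M-V/def2-TZVP//B3LYP-D3(BJ)/ma-def2-SVP (with p functions on hydrogen) in a conductor-like polarizable continuum model of water.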